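`C[N:1]([N:2]=O)[CH2:6][OH:3]`

At the saddle point the reacting atoms N1, N2, O3 and C6 form a ring of four atoms, and every bond that changes in this step lies on that ring. The starting molecule `C[N:1]([N:2]=O)[CH2:6][OH:3]` carries on N1 a methyl group, a nitroso group through N2, and a hydroxymethyl group through C6, whose hydroxyl oxygen is O3. The products are `C[N:1]=[CH2:6]` and `O=[N:2][OH:3]`. Reading one side against the other gives the bookkeeping: O3-N2 forms, N1-N2 breaks, C6-O3 breaks, and C6-N1 rises to a double bond. The hydroxyl group thus passes as a unit from carbon to the nitroso nitrogen, while the fragment left on N1 becomes an imine.

The saddle point and the minima on both sides were optimised at B3LYP-D3(BJ)/def2-SVP; every other level treated below is a single point on those structures. What this case can show is limited to these four levels and this one saddle point. How high is the barrier at the level of the geometries? What does each of the other three levels give for it? What do they give for the energy of reaction?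

On conventions, barriers are counted from the minimum at the reactant end of the path; unless something else is named they are given in electronic energy, in the gas phase, at B3LYP-D3(BJ)/def2-SVP. For the passage through the four-membered arrangement, the optimisation level itself yields a 63.5 kcal/mol barrier in electronic energy above the minimum at the reactant end of the path at B3LYP-D3(BJ)/def2-SVP in the gas phase. With the dispersion term left out, the result is a 64.3 kcal/mol barrier in electronic energy above the minimum at the reactant end of the path at B3LYP/def2-SVP//B3LYP-D3(BJ)/def2-SVP in the gas phase. Next in the series stands a 73.0 kcal/mol barrier in electronic energy above the minimum at the reactant end of the path at M06-2X/def2-TZVP//B3LYP-D3(BJ)/def2-SVP in the gas phase. The remaining level returns a 67.9 kcal/mol barrier in electronic energy above the minimum at the reactant end of the path at ωB97M-V/def2-TZVP//B3LYP-D3(BJ)/def2-SVP in the gas phase.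

The energy of reaction is taken in the same order of levels. The calculation finds a 21.6 kcal/mol reaction energy in electronic energy between the minima at the two ends of the path at B3LYP-D3(BJ)/def2-SVP in the gas phase. Beside it stands a 20.4 kcal/mol reaction energy in electronic energy between the minima at the two ends of the path at B3LYP/def2-SVP//B3LYP-D3(BJ)/def2-SVP in the gas phase. The two levels with the triple-zeta basis provide a 24.0 kcal/mol reaction energy in electronic energy between the minima at the two ends of the path at M06-2X/def2-TZVP//B3LYP-D3(BJ)/def2-SVP in the gas phase and a 21.0 kcal/mol reaction energy in electronic energy between the minima at the two ends of the path at ωB97M-V/def2-TZVP//B3LYP-D3(BJ)/def2-SVP in the gas phase.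

There remain the differences in the barrier, each referred to the level of the geometries. In electronic energy in the gas phase, the change from B3LYP-D3(BJ)/def2-SVP to B3LYP/def2-SVP//B3LYP-D3(BJ)/def2-SVP moves the barrier, counted from the minimum at the reactant end of the path, by 0.8 kcal/mol, which counts as about the same. In electronic energy in the gas phase, the change from B3LYP-D3(BJ)/def2-SVP to M06-2X/def2-TZVP//B3LYP-D3(BJ)/def2-SVP raises the barrier, counted from the minimum at the reactant end of the path, by 9.5 kcal/mol. In electronic energy in the gas phase, the change from B3LYP-D3(BJ)/def2-SVP to ωB97M-V/def2-TZVP//B3LYP-D3(BJ)/def2-SVP raises the barrier, counted from the minimum at the reactant end of the path, by 4.4 kcal/mol.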